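Let us start with what stands on the board. The dipole `Br[C:3]#[N+:4][O-:6]` carries a bromine on C3, and its three reacting atoms run C3, N4, O6, with a formal plus on N4 and a formal minus on O6. The partner `C[C:5]1=[CH:2]CCC1=O` is a five-membered ring ketone. C5 bears a methyl group and sits next to the carbonyl carbon, and C2 bears one hydrogen. The new bonds are C3-C5 and O6-C2, and the product `C[C@@]12C(=O)CC[C@@H]1ON=C2Br` has two fused five-membered rings.

From the structures the forecaster reasoned that two pi bonds would be traded for two sigma bonds, so the step should release a good deal of energy. It thought that the lost conjugation with the carbonyl group and the fused ring system would take something back. For the barrier, the forecaster argued that C3-C5 would join two carbons that both lack electrons (probably a mistake for C5, since the electron-poor end of the ring double bond is C2), and that making C5 quaternary next to the bromine should add to the cost. It expected some relief from the ring double bond as it pyramidalises.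

Now we need an energy, and a convention for it: the level is ωB97M-V/def2-TZVP//B3LYP-D3(BJ)/def2-SVP in the gas phase and the energies are given in electronic energy, unless something else is named; a barrier is counted from the separated molecules. At the saddle point, a ring of five reacting atoms, we find a barrier in electronic energy above the separated molecules at ωB97M-V/def2-TZVP//B3LYP-D3(BJ)/def2-SVP in the gas phase that comes to 9.9 kcal/mol. On the height of that climb, the blind forecast of 13.0 kcal/mol for the barrier in electronic energy above the separated molecules at ωB97M-V/def2-TZVP//B3LYP-D3(BJ)/def2-SVP in the gas phase was 3.1 kcal/mol too high. For the whole step the calculation gives a reaction energy of -52.5 kcal/mol in electronic energy between the separate, relaxed molecules of the two sides at ωB97M-V/def2-TZVP//B3LYP-D3(BJ)/def2-SVP in the gas phase. The blind forecast of -38.0 kcal/mol for the reaction energy in electronic energy between the separate, relaxed molecules of the two sides at ωB97M-V/def2-TZVP//B3LYP-D3(BJ)/def2-SVP in the gas phase was 14.5 kcal/mol too high.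

Next we walk through the kinds of energy. Zero-point energy is the vibrational energy that a molecule keeps even in its lowest vibrational state. With it included we have a barrier in electronic energy with zero-point energy above the separated molecules at ωB97M-V/def2-TZVP//B3LYP-D3(BJ)/def2-SVP in the gas phase that comes to 10.6 kcal/mol. The thermal step brings us to a barrier in enthalpy above the separated molecules at ωB97M-V/def2-TZVP//B3LYP-D3(BJ)/def2-SVP in the gas phase that comes to 9.8 kcal/mol. Then comes a barrier in free energy (harmonic, 1 atm) above the separated molecules at ωB97M-V/def2-TZVP//B3LYP-D3(BJ)/def2-SVP in the gas phase that comes to 23.3 kcal/mol. Treating the low modes differently, we write a barrier in free energy (low modes after Grimme, 1 atm) above the separated molecules at ωB97M-V/def2-TZVP//B3LYP-D3(BJ)/def2-SVP in the gas phase that comes to 23.1 kcal/mol. Changing the standard state as well leaves a barrier in free energy (low modes after Grimme, 1 M) above the separated molecules at ωB97M-V/def2-TZVP//B3LYP-D3(BJ)/def2-SVP in the gas phase that comes to 21.2 kcal/mol.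

Now the same geometries with other methods: with the saddle point and the minima on both sides kept as optimised at B3LYP-D3(BJ)/def2-SVP, the barrier in electronic energy above the separated molecules in the gas phase comes to 5.0 kcal/mol at B3LYP-D3(BJ)/def2-SVP, 7.6 kcal/mol at B3LYP-D3(BJ)/def2-TZVP, 13.4 kcal/mol at M06-2X/def2-TZVP, 5.9 kcal/mol at PBE0-D3(BJ)/def2-SVP and 9.9 kcal/mol at ωB97M-V/def2-TZVP. Finally the media. For the polar one, going from the gas phase to the SMD (solvation model based on density) continuum model of acetonitrile at B3LYP-D3(BJ)/def2-SVP, in electronic energy, raises the barrier, counted from the separated molecules, by 1.6 kcal/mol. For the other, going from the gas phase to the SMD (solvation model based on density) continuum model of toluene at B3LYP-D3(BJ)/def2-SVP, in electronic energy, raises the barrier, counted from the separated molecules, by 1.6 kcal/mol.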